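`O/N=C1/C[CH2:1][C@H:4]1[OH:2]`

The ring of atoms in which the bonds change has four members at the saddle point, C1, C4, O2 and H2, and the step that holds it is `O/N=C1/C[CH2:1][C@H:4]1[OH:2]>>O/N=C(/C[CH3:1])[CH:4]=[O:2]`. What changes in this step is this: a carbon-hydrogen bond forms, a carbon-carbon bond breaks, a hydrogen-oxygen bond breaks and a carbon-oxygen single bond becomes a double bond; the class of this step holds steps that start from one molecule, taken from two public data sets and computed anew, that share one pattern of such changes with it. Membership goes by the changing bonds and by which of them share an atom, not by what else the molecule bears; the largest member has 10 non-hydrogen atoms.

Notes on the drawing, for later. The reactant is a cyclobutane with an oxime on one ring carbon. Going round from that carbon, there is an unlabelled methylene, then C1, also a methylene, then C4, which is bonded back to the oxime carbon. C1 carries two hydrogens and no substituent. C4 carries one hydrogen and the hydroxyl group, O2 with H2 on it, and it is the ring's one stereocentre as drawn. The oxime nitrogen has a hydroxyl group of its own, with no label. In the step, O2-H2 breaks and C1-H2 forms, with H2 coming from the hydroxyl group on C4. C1-C4 breaks and the carbon ring opens. C4-O2 rises to a double bond. The product is an open chain: the oxime carbon now bears an ethyl group, whose methyl end is C1 with the former H2 on it, and a formyl group, which is C4 with its one hydrogen.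

Both barriers count from the minimum at the reactant end of the path, at B3LYP-D3(BJ)/def2-SVP, with geometries and harmonic frequencies of that level, as an ideal gas at 298.15 K and 1 atm; in this class one molecule passes through the saddle point. From electronic to Gibbs free energy a barrier adds three changes: zero-point energy, thermal enthalpy, and entropy times minus the temperature. This step's barrier is 81.0 kcal/mol in electronic energy and 75.8 kcal/mol in free energy: a correction of -5.2 kcal/mol. A lone molecule gives up neither its translation nor much of its rotation on the way up, so the entropy term stays small: -0.4 kcal/mol. 191 of this class's steps give a median correction of -5.2 kcal/mol; their middle four fifths span -6.4 kcal/mol to -3.9 kcal/mol; the step told here lies inside that range. On a further step of the class take 5.2 kcal/mol off the electronic barrier and keep a margin of 1.3 kcal/mol: that held in at least four of five counted steps. Here: 75.8 kcal/mol with the median correction, 75.8 kcal/mol by the calculation: 0.0 kcal/mol apart, inside the margin.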